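`Brc1ccc(C[C:9]#[CH:7])cc1.Cl[B:3](Cl)[Cl:6]`

The bonds C9-B3 and C7-Cl6 have to be made and the bond B3-Cl6 has to be broken in the reaction `Brc1ccc(C[C:9]#[CH:7])cc1.Cl[B:3](Cl)[Cl:6]>>Cl[B:3](Cl)/[C:9](Cc1ccc(Br)cc1)=[CH:7]\[Cl:6]`. The step drawn here, read from left to right, is a haloboration of an alkyne, boron and the halogen adding to one side over four centres. The alkyne partner is a benzene ring with bromine on one carbon and, on the ring carbon para to it, a methylene group that carries the alkyne unit. C9 is the internal alkyne carbon, bonded to that methylene carbon, and C7 is the terminal alkyne carbon, which bears one hydrogen. The other molecule is boron trichloride, in which B3 carries three chlorine atoms; Cl6 is the one of the three that passes to carbon. In the product, C9-C7 is a double bond where the alkyne has a triple bond. C9 now bears the dichloroboryl group and the methylene group, C7 bears Cl6 and its hydrogen, and B3 and Cl6 stand cis across the double bond. The geometries come from B3LYP-D3(BJ)/def2-SVP; the barriers, electronic energies in the gas phase, count from the separated molecules. 12.9 kcal/mol at B3LYP-D3(BJ)/def2-SVP, 17.8 kcal/mol at B3LYP-D3(BJ)/def2-TZVP: this step's barrier moves by +4.9 kcal/mol between the two. Computed alike, 87 steps of its class show a median move of +4.1 kcal/mol; eight of ten are found in the span from +2.8 kcal/mol to +5.2 kcal/mol: this step lies inside that span. For a next step computed alike, put the B3LYP-D3(BJ)/def2-TZVP barrier at the B3LYP-D3(BJ)/def2-SVP barrier plus the class's median, allowance 1.3 kcal/mol: eight of ten or more of the counted steps lay inside. Left as they are, this step's two barriers are 4.9 kcal/mol apart; with the median added the sum reads 17.0 kcal/mol and misses by 0.8 kcal/mol: within the allowance. This step is one of the 87 steps counted.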